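What can actually be read off the drawing? It is this: `CC(=O)N(C)[c:4]1nc[cH:5][n:7][n:8]1.c1coc([C:6]#[CH:1])n1>>CC(=O)N(C)[c:4]1nc[cH:5][c:6](-c2ncco2)[cH:1]1.[N:7]#[N:8]`. Here, partner A is `CC(=O)N(C)[c:4]1nc[cH:5][n:7][n:8]1`, which bears C4, C5, N7 and N8, and partner B is `[CH:1]#[C:6]c1ncco1`, which bears C1 and C6. The ring of partner A has six atoms. C4 carries an amide nitrogen, which in turn bears a methyl group and an acetyl group, and C4 has N8 on one side and an unlabelled ring nitrogen on the other. C5 carries only a hydrogen, with N7 on one side and an unlabelled ring carbon on the other. In partner B, C6 carries the oxazole ring, attached through the oxazole carbon that stands between its oxygen and its nitrogen, while C1 is the alkyne end and carries a hydrogen.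

What has to change? Two bonds form, C4-C1 and C5-C6. Two bonds break, C4-N8 and N7-C5, and N7 and N8 leave as dinitrogen. As drawn, from left to right, this step is a Diels-Alder reaction of a triazine or pyridazine with an alkyne in which dinitrogen leaves in the same kinetic step. From the saddle point the path followed at this level leads down to the aromatic ring and dinitrogen and passes the bicyclic adduct's geometry without stopping at a minimum.

That leaves the questions to be settled, and the geometry of the saddle point comes first: how long are these four bonds there? The optimised structure has C4-C1 at 2.20 Å and C5-C6 at 2.07 Å and C4-N8 at 1.40 Å and N7-C5 at 1.39 Å at the transition state. For comparison, the two breaking bonds start with C4-N8 at 1.35 Å at the reactant end of the path and N7-C5 at 1.33 Å.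

Lengths of different kinds of bond are hard to set against each other, and a common measure is needed: the charges are IAO charges and the bond orders are of Wiberg's kind, in the IAO basis, at B3LYP-D3(BJ)/def2-SVP. On that measure, C4-C1 stands at 24% of its change in bond order at the transition state, and C5-C6 stands at 29% of its change in bond order. For the breaking bonds, C4-N8 stands at 14% of its change in bond order, and N7-C5 stands at 17% of its change in bond order. Where, then, does the saddle point lie between the two ends? In the calculation, on average the four forming and breaking bonds stand at 21% of their change in bond order, and the saddle point is early.

Does a forming bond move before the breaking bonds do? Along the path C5-C6 changes before C4-N8, and along the path C4-N8 lags behind C4-C1. And do the two breaking bonds part company? Along the path C4-N8 and N7-C5 change together. What does the whole path look like? The path runs in two stages through a single transition state, with no minimum between them.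

Which pairing of frontier orbitals lies closer in energy? The gap from the HOMO of partner B to the LUMO of partner A at B3LYP-D3(BJ)/def2-SVP, 4.5 eV, is smaller than the gap from the HOMO of partner A to the LUMO of partner B at B3LYP-D3(BJ)/def2-SVP, 5.2 eV.

How high is the climb? One convention comes before any energy: what follows is electronic energy at ωB97M-V/def2-TZVP on geometries from B3LYP-D3(BJ)/def2-SVP in the gas phase wherever nothing else is named, with each barrier counted from the complex of the two partners. The computed step has a 28.4 kcal/mol barrier at ωB97M-V/def2-TZVP//B3LYP-D3(BJ)/def2-SVP in the gas phase, in electronic energy, above the complex of the two partners. How much does that figure depend on the method chosen? Keeping the structures of the saddle point and of the minima on both sides as B3LYP-D3(BJ)/def2-SVP gave them, the barrier in electronic energy above the complex of the two partners in the gas phase is 26.6 kcal/mol at B3LYP-D3(BJ)/def2-SVP, 27.8 kcal/mol at M06-2X/6-311+G(d,p), 28.5 kcal/mol at M06-2X/def2-TZVP, 29.2 kcal/mol at ωB97X-D/def2-SVP and 28.4 kcal/mol at ωB97M-V/def2-TZVP. And what does a continuum medium do to it? Going from the gas phase to the SMD (solvation model based on density) continuum model of acetonitrile at B3LYP-D3(BJ)/def2-SVP, in electronic energy, raises the barrier, counted from the separated molecules, by 4.0 kcal/mol.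

Where does the step end? The two ends of the path are separated by a -99.8 kcal/mol reaction energy at ωB97M-V/def2-TZVP//B3LYP-D3(BJ)/def2-SVP in the gas phase, in electronic energy, between the minima at the two ends of the path.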